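`C[c:8]1[n:6][n:9](-c2ccc(Cl)cc2)[c:5](=O)[o:3]1>>C[C:8]#[N+:6][N-:9]c1ccc(Cl)cc1.O=[C:5]=[O:3]`

`C[c:8]1[n:6][n:9](-c2ccc([N+](=O)[O-])cc2)[c:5](=O)[o:3]1>>C[C:8]#[N+:6][N-:9]c1ccc([N+](=O)[O-])cc1.O=[C:5]=[O:3]`

As drawn, from left to right, either reaction is a loss of carbon dioxide from a 1,3,4-oxadiazol-2(3H)-one to a nitrile imine.

What stays the same in the 4-chlorophenyl member and the 4-nitrophenyl member is the ring and every atom that reacts. Each starting material is a five-membered ring with a methyl group and an aryl group on it. Going round the ring, C8 carries the methyl group and is joined to N6, N6 is joined to N9, N9 carries the aryl group and is joined to C5, C5 carries a carbonyl oxygen and is joined to O3, and O3 is joined back to C8. In both members two ring bonds break, C8-O3 and N9-C5, and no bond forms between atoms that started apart, so one ring gives two separate molecules. C5 leaves with O3 and the carbonyl oxygen as carbon dioxide, and C5-O3 rises to a double bond. The other product keeps C8, N6 and N9 in an open chain: C8-N6 is drawn as a triple bond there, N6 carries a formal plus charge and N9 a formal minus charge. That product is the nitrile imine, with the methyl group still on C8 and the aryl group still on N9. The one change between the members lies in that aryl group, which is bonded directly to N9, an atom that loses a bond. The 4-chlorophenyl member has a chlorine atom on the benzene ring carbon opposite the carbon bonded to N9; the 4-nitrophenyl member has a nitro group at that same position.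

The kind of energy and the medium stay the same throughout: electronic energy, in the gas phase; no structure is optimised anew for either level: the geometries are those of B3LYP-D3(BJ)/def2-SVP; a gap is called only where it is larger than 1.0 kcal/mol; the zero of both barriers is the reactant at its lowest located minimum.

For the 4-chlorophenyl member the barrier at B3LYP-D3(BJ)/def2-SVP is 54.1 kcal/mol, for the 4-nitrophenyl member it is 52.9 kcal/mol; between the two lies a gap of 1.2 kcal/mol, the 4-nitrophenyl member being the lower.

The barriers at ωB97M-V/def2-TZVP are 59.8 kcal/mol for the 4-chlorophenyl member and 58.7 kcal/mol for the 4-nitrophenyl member; the 4-nitrophenyl member's is the lower by 1.1 kcal/mol.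

Going from B3LYP-D3(BJ)/def2-SVP to ωB97M-V/def2-TZVP, the barrier of the 4-chlorophenyl member moves by +5.7 kcal/mol, that of the 4-nitrophenyl member by +5.8 kcal/mol; with its sign, as the 4-nitrophenyl member's barrier less the 4-chlorophenyl member's, the gap reads -1.2 kcal/mol and then -1.1 kcal/mol: a move of 0.1 kcal/mol.

Over 86 counted pairs, made of 41 reactions of this class, a single barrier moves by a median of 5.6 kcal/mol, the gap of a pair by a median of 0.1 kcal/mol, signs left aside; eight of ten gaps stay within 0.8 kcal/mol; 29 of the pairs have a gap that is called at B3LYP-D3(BJ)/def2-SVP: at ωB97M-V/def2-TZVP the order is kept in 28 of these, turned round in none and too close to call in 1; this pair is among those counted.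

Where a further pair of the class comes in, carry the gap over from B3LYP-D3(BJ)/def2-SVP to ωB97M-V/def2-TZVP unchanged and allow 0.8 kcal/mol, which covers eight cases of ten; the barriers themselves move at least twice as far: 5.6 kcal/mol in the median against 0.1 kcal/mol; the 0.8 kcal/mol comes from the spread of the gaps' moves and says nothing of the error of either level.

The gap of this pair moves by 0.1 kcal/mol, which lies within the 0.8 kcal/mol that covers eight cases of ten; the 4-nitrophenyl member has the lower barrier at B3LYP-D3(BJ)/def2-SVP and at ωB97M-V/def2-TZVP alike: the order holds.

How often such an estimate holds was counted on some computed cases of the class; for further cases it may hold less often.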